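`CO[C:8](=O)[C@@:9]1(C)[CH:5]=[CH:6][C:7](C2CC2)=[CH:3]1>>CO[C:8](=O)[C@H:3]1[C:9](C)=[CH:5][CH:6]=[C:7]1C1CC1`

`CO[C:8](=O)[C@@:9]1(C)[CH:5]=[CH:6][C:7](c2cc(F)cc(F)c2)=[CH:3]1>>CO[C:8](=O)[C@H:3]1[C:9](C)=[CH:5][CH:6]=[C:7]1c1cc(F)cc(F)c1`

Read from left to right, both reactions drawn here are of one class: each is a [1,5]-sigmatropic shift of an acyl group around a cyclopentadiene ring.

The two structures differ in one group, the one on C7: a cyclopropyl ring in the cyclopropyl member and a 3,5-difluorophenyl ring in the 3,5-difluorophenyl member. Each reactant is a substituted cyclopentadiene, a five-membered carbon ring with two double bonds. Its saturated ring carbon, C9, bears a methyl group and a methyl ester group, the latter attached through the carbonyl carbon C8. The ring runs from C9 through C5, C6, C7 and C3 and back to C9, with double bonds between C5 and C6 and between C7 and C3. In both members C8-C9 breaks and C8-C3 forms, so the ester group passes from C9 to the adjacent ring atom C3, while the methyl group stays on C9. C9-C5 rises to a double bond, and so does C7-C6; C3-C7 drops to a single bond, and so does C6-C5. The varied group stands on neither atom that exchanges the ester group. Its ring atom, C7, is directly bonded to C3, the atom that gains the new bond to C8, and lies two bonds from C9, the atom that loses its bond to C8. Each product is again a cyclopentadiene, its saturated ring carbon now C3, which bears a hydrogen and the ester group.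

Two barriers that lie 1.0 kcal/mol or less apart count as too close to call; the numbers compared are electronic energies in the gas phase; for either member a barrier is the height above the reactant at its lowest located minimum; no structure is optimised anew for either level: the geometries are those of B3LYP-D3(BJ)/def2-SVP.

At B3LYP-D3(BJ)/def2-SVP the barrier is 27.4 kcal/mol for the cyclopropyl member and 26.5 kcal/mol for the 3,5-difluorophenyl member, a gap of 0.9 kcal/mol: too close to call.

The cyclopropyl member comes to a barrier of 30.8 kcal/mol at ωB97M-V/def2-TZVP, the 3,5-difluorophenyl member to one of 29.4 kcal/mol; the 3,5-difluorophenyl member's is the lower by 1.4 kcal/mol.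

Between B3LYP-D3(BJ)/def2-SVP and ωB97M-V/def2-TZVP the two barriers move by +3.4 kcal/mol (the cyclopropyl member) and +2.9 kcal/mol (the 3,5-difluorophenyl member); the gap between the two, counted as the 3,5-difluorophenyl member's barrier less the cyclopropyl member's, changes from -0.9 kcal/mol to -1.4 kcal/mol, by 0.5 kcal/mol.

With 119 pairs of 98 reactions of this class counted, 1.3 kcal/mol is the median size of a barrier's move and 0.4 kcal/mol that of a gap's; eight of ten gaps move by 0.8 kcal/mol or less; taken over the 33 pairs whose gap is called at B3LYP-D3(BJ)/def2-SVP: the same order at ωB97M-V/def2-TZVP in 23, the other order in none, too close to call in 10; this pair is one of those counted.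

Where a further pair of the class comes in, the estimate of the gap at ωB97M-V/def2-TZVP is the gap at B3LYP-D3(BJ)/def2-SVP, to within 0.8 kcal/mol in eight cases of ten; against a gap's 0.4 kcal/mol, a barrier's own median move is 1.3 kcal/mol: twice as much or more; the 0.8 kcal/mol comes from the spread of the gaps' moves and says nothing of the error of either level.

Here the gap moves by 0.5 kcal/mol, which is within the allowance of 0.8 kcal/mol; and an order that cannot be called at B3LYP-D3(BJ)/def2-SVP is called at ωB97M-V/def2-TZVP: the lower barrier is the 3,5-difluorophenyl member's.

How often such an estimate holds was counted on some computed cases of the class; for further cases it may hold less often.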